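`Br[C:1]([CH:6]=[CH2:2])=[CH2:5].CC(=O)OC[CH:3]=[O:8]>>CC(=O)OC[C@@H:3]1[CH2:5][C:1](Br)=[CH:6][CH2:2][O:8]1`

`Br[C:1]([CH:6]=[CH2:2])=[CH2:5].COC(OC)[CH:3]=[O:8]>>COC(OC)[C@@H:3]1[CH2:5][C:1](Br)=[CH:6][CH2:2][O:8]1`

The two reactions shown share their class: either one, taken from left to right as drawn, is a hetero-Diels-Alder reaction of a diene with a heterodienophile.

Both reactions start from the same diene, a four-carbon chain running C5, C1, C6, C2, with bromine on C1 and double bonds at C5-C1 and C6-C2. Its partner on the left-hand side, in the acetoxymethyl member and the dimethoxymethyl member alike, is an aldehyde, with carbon C3 double-bonded to oxygen O8. The right-hand side of each reaction is a single six-membered ring with one oxygen in it, running C3, C5, C1, C6, C2, O8 and back to C3. Two bonds are new there: C5-C3 forms between a methylene end of the diene and the aldehyde carbon, and C2-O8 forms between the other methylene end and the aldehyde oxygen. C5-C1, C6-C2 and C3-O8 each drop to a single bond, and C1-C6 rises to a double bond.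

The one group that is changed sits directly on C3, an atom whose bonds change, on each side of both reactions. In the acetoxymethyl member it is a methylene bonded to C3 and carrying the oxygen of an acetate. In the dimethoxymethyl member it is a single carbon bonded to C3 and carrying one hydrogen and two methoxy groups.

The structures of reactants and products were optimised once, at B3LYP-D3(BJ)/def2-SVP, and both levels use them; a reaction energy is, for both members, the difference between the separate, relaxed molecules of the two sides, left-hand side subtracted from right-hand side; only the level changes; the reaction energies stay electronic and in the gas phase; reaction energies are ranked with their signs, the more negative being the lower, and not ranked at 1.0 kcal/mol or less apart.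

The acetoxymethyl member's reaction energy at B3LYP-D3(BJ)/def2-SVP amounts to -30.9 kcal/mol, the dimethoxymethyl member's to -33.3 kcal/mol, so that the dimethoxymethyl member lies 2.4 kcal/mol lower.

At ωB97M-V/def2-TZVP the acetoxymethyl member shows a reaction energy of -29.3 kcal/mol, the dimethoxymethyl member one of -32.5 kcal/mol; the two differ by 3.2 kcal/mol, with the dimethoxymethyl member the lower.

The difference, the dimethoxymethyl member's reaction energy less the acetoxymethyl member's, is itself a reaction energy: that of a formal exchange, the dimethoxymethyl member's reaction run forwards and the acetoxymethyl member's run backwards.

As the level changes, the acetoxymethyl member's reaction energy shifts by +1.6 kcal/mol, the dimethoxymethyl member's by +0.8 kcal/mol; the difference reads -2.4 kcal/mol at B3LYP-D3(BJ)/def2-SVP and -3.2 kcal/mol at ωB97M-V/def2-TZVP and so changes by 0.8 kcal/mol.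

In this class, where 1,499 pairs of 1,358 reactions are counted, by size, reaction energies shift by 1.3 kcal/mol in the median and differences change by 0.5 kcal/mol; eight in ten differences change by no more than 1.3 kcal/mol; ranking is possible at B3LYP-D3(BJ)/def2-SVP for 1,075 pairs: at ωB97M-V/def2-TZVP the ranking comes out the same in 960, opposite in 2, too close to call in 113; the pairs counted for the class include this pair.

If a further pair from the class is to be judged, the difference at B3LYP-D3(BJ)/def2-SVP is kept as the estimate at ωB97M-V/def2-TZVP, with 1.3 kcal/mol either way covering eight cases out of ten; in 960 of the 1,075 ranked pairs the lower member stays the same; single reaction energies are shifted at least twice as much, 1.3 kcal/mol against 0.5 kcal/mol in the median; the 1.3 kcal/mol reflects how the differences scatter, not how accurate either level is.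

Held against that rule, this pair's difference changes by 0.8 kcal/mol, within the rule's 1.3 kcal/mol; and the dimethoxymethyl member keeps the lower reaction energy from B3LYP-D3(BJ)/def2-SVP to ωB97M-V/def2-TZVP.

How often such an estimate holds was counted on some computed cases of the class; for further cases it may hold less often.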